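`[CH2:8]=[N+:9]=[N-:7].CC(=O)O[C:3]1=[CH:6]CCC1`

The bonds to make are C8-C3 and N7-C6, and the reaction as drawn is `[CH2:8]=[N+:9]=[N-:7].CC(=O)O[C:3]1=[CH:6]CCC1>>CC(=O)O[C@@:3]12CCC[C@@H:6]1[N:7]=[N:9][CH2:8]2`. As drawn, from left to right, this step is a 1,3-dipolar cycloaddition of a diazo compound to an alkene.

Start with the diazo partner, diazomethane, `[CH2:8]=[N+:9]=[N-:7]`. It is a chain of three atoms: C8 is a methylene carbon with two hydrogens, N9 sits in the middle with the formal plus charge, and N7 stands at the end with the formal minus charge. As drawn, C8 is double-bonded to N9, and N9 is double-bonded to N7.

The alkene partner is `CC(=O)O[C:3]1=[CH:6]CCC1`, a cyclopentene whose double bond joins C3 and C6. C3 bears the oxygen of an acetate ester and has no hydrogen. C6 bears one hydrogen. Three methylene carbons complete the ring between C6 and C3. The acetate group has no labelled atoms beyond C3, and none of its own bonds changes.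

The pairing as drawn: the methylene carbon C8 bonds to C3, the carbon bearing the ester oxygen, and the terminal nitrogen N7 bonds to C6. Two bonds form, and no bond breaks outright. C8-N9 drops to a single bond. C3-C6 drops to a single bond. N9-N7 is drawn double on both sides. At the saddle point the reacting atoms C8, N9, N7, C6 and C3 form a ring of five atoms.

The product is `CC(=O)O[C@@:3]12CCC[C@@H:6]1[N:7]=[N:9][CH2:8]2`. Its new ring runs through C3, C8, N9, N7 and C6 and shares C3-C6 with the carbocycle. It carries no formal charges. C3 now bears the ester oxygen and C8 with no hydrogen, and C6 bears N7 and its one hydrogen.

Counted from the separated molecules; in this class two molecules meet at the saddle point; all at B3LYP-D3(BJ)/def2-SVP in the gas phase, the geometries and harmonic frequencies too. Zero-point energy is what a molecule's vibrations keep at absolute zero; a barrier takes in its change from starting point to saddle point. In electronic energy 13.0 kcal/mol, with zero-point energy 14.8 kcal/mol: this reaction's correction comes to +1.8 kcal/mol. 641 reactions of the class are counted: their median correction is +1.6 kcal/mol, and four of five run from +1.2 kcal/mol to +2.0 kcal/mol. What to try on a further reaction of the class: add 1.6 kcal/mol, allow a margin of 0.4 kcal/mol; at least four cases in five stayed inside that. Here: 14.6 kcal/mol by the sum, 14.8 kcal/mol by the calculation: 0.2 kcal/mol apart, inside the margin.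

How often such an estimate holds was counted on some computed cases of the class; for further cases it may hold less often.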